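`C[O:2][C:3](=O)/[C:6](C)=[N:5]/N`

Four atoms carry the whole change: O2, C3, C6 and N5. In the reactant `C[O:2][C:3](=O)/[C:6](C)=[N:5]/N` they stand in a chain. O2, the oxygen of the methoxy group, is bonded to the ester carbon C3; C3 is bonded to C6, which bears a methyl group; and C6 is doubly bonded to N5, which bears the amino group. At the saddle point these reacting atoms form a ring of four.

What has to happen for the product `C[O:2][N:5](N)[C:6](C)=[C:3]=O` to come out of this? The methoxy group has to leave carbon and arrive on nitrogen. The bond C3-O2 breaks, and the bond O2-N5 forms. In the drawn structures C6-N5 drops to a single bond and C3-C6 rises to a double bond. C3 keeps its carbonyl oxygen throughout and ends up doubly bonded on both sides, while N5 ends with three single bonds: to O2, to C6 and to the amino nitrogen.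

How high is the climb to such a four-membered saddle point, and where does the product lie against the reactant? An energy needs its convention stated: unless something else is named, an energy here is an electronic energy at B3LYP-D3(BJ)/def2-SVP in the gas phase, and a barrier is counted from the minimum at the reactant end of the path. The saddle point and the minima on both sides of it were optimised there, and every other level named below is a single point on those structures. The computed result for the geometry's own level is a barrier of 70.5 kcal/mol in electronic energy above the minimum at the reactant end of the path at B3LYP-D3(BJ)/def2-SVP in the gas phase. Across the step, the same calculation yields a 60.6 kcal/mol reaction energy in electronic energy between the minima at the two ends of the path at B3LYP-D3(BJ)/def2-SVP in the gas phase.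

What does the barrier become when the dispersion correction is left out and the basis set is kept? In the calculation, going from B3LYP-D3(BJ)/def2-SVP to B3LYP/def2-SVP//B3LYP-D3(BJ)/def2-SVP, in electronic energy in the gas phase, moves the barrier, counted from the minimum at the reactant end of the path, by 0.2 kcal/mol, which counts as about the same. For the step as a whole this level has a 60.2 kcal/mol reaction energy in electronic energy between the minima at the two ends of the path at B3LYP/def2-SVP//B3LYP-D3(BJ)/def2-SVP in the gas phase.

What comes of a change of both functional and basis set? For the next level in line, going from B3LYP-D3(BJ)/def2-SVP to M06-2X/def2-TZVP//B3LYP-D3(BJ)/def2-SVP, in electronic energy in the gas phase, raises the barrier, counted from the minimum at the reactant end of the path, by 7.1 kcal/mol. Its single points on the two minima lead to a 59.5 kcal/mol reaction energy in electronic energy between the minima at the two ends of the path at M06-2X/def2-TZVP//B3LYP-D3(BJ)/def2-SVP in the gas phase.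

One level is left, with the same basis set as the one before it. How does it place the saddle point? Here going from B3LYP-D3(BJ)/def2-SVP to ωB97M-V/def2-TZVP//B3LYP-D3(BJ)/def2-SVP, in electronic energy in the gas phase, raises the barrier, counted from the minimum at the reactant end of the path, by 2.8 kcal/mol. Between the two minima it finds a 58.1 kcal/mol reaction energy in electronic energy between the minima at the two ends of the path at ωB97M-V/def2-TZVP//B3LYP-D3(BJ)/def2-SVP in the gas phase.

How do the four barriers of this one saddle point stand side by side? Set in a row, with the saddle point and the minima on both sides kept as optimised at B3LYP-D3(BJ)/def2-SVP, the barrier in electronic energy above the minimum at the reactant end of the path in the gas phase comes to 70.5 kcal/mol at B3LYP-D3(BJ)/def2-SVP, 70.3 kcal/mol at B3LYP/def2-SVP, 77.6 kcal/mol at M06-2X/def2-TZVP and 73.3 kcal/mol at ωB97M-V/def2-TZVP.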